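The reacting atoms of `C/[C:9](=[N:4]\C1CC1)[N-:6][N+:1]#[C:5]C(F)F>>C[c:9]1[n:4](C2CC2)[c:5](C(F)F)[n:1][n:6]1` carry their substituents directly: a difluoromethyl group sits on C5, a cyclopropyl group on N4 and a methyl group on C9. N4 is double-bonded to C9, which also carries N6. N6 bears the formal negative charge and its neighbour N1 the formal positive charge, and N1 is triple-bonded to C5. The new bond is C5-N4, and it closes a five-membered ring of C9, N4, C5, N1 and N6. As drawn, from left to right, this step is a ring closure of an N-imidoyl nitrile imine to a 4H-1,2,4-triazole. The saddle point of this ring closure and the minima on both sides were optimised at B3LYP-D3(BJ)/def2-SVP, and every other level below is a single point on those structures. How high is the barrier at the geometry's own level, and how far does the number differ at the other levels? What reaction energy does each level give?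

Unless something else is named, barriers are counted from the reactant at its lowest located minimum and given in electronic energy, in the gas phase, at B3LYP-D3(BJ)/def2-SVP. The geometry's own level yields a 3.9 kcal/mol barrier in electronic energy above the reactant at its lowest located minimum at B3LYP-D3(BJ)/def2-SVP in the gas phase. A single point with the dispersion term removed comes to a 5.6 kcal/mol barrier in electronic energy above the reactant at its lowest located minimum at B3LYP/def2-SVP//B3LYP-D3(BJ)/def2-SVP in the gas phase. Changing the basis set alone gives a 5.3 kcal/mol barrier in electronic energy above the reactant at its lowest located minimum at B3LYP-D3(BJ)/def2-TZVP//B3LYP-D3(BJ)/def2-SVP in the gas phase. A different functional with a different basis set stands at a 5.4 kcal/mol barrier in electronic energy above the reactant at its lowest located minimum at M06-2X/6-311+G(d,p)//B3LYP-D3(BJ)/def2-SVP in the gas phase. Another single point arrives at a 4.0 kcal/mol barrier in electronic energy above the reactant at its lowest located minimum at ωB97X-D/def2-SVP//B3LYP-D3(BJ)/def2-SVP in the gas phase. The remaining level returns a 3.9 kcal/mol barrier in electronic energy above the reactant at its lowest located minimum at ωB97M-V/def2-TZVP//B3LYP-D3(BJ)/def2-SVP in the gas phase.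

Now the reaction energies, in the same order of levels. The geometry's own level assigns the ring closure a reaction energy of -61.8 kcal/mol in electronic energy between the reactant and the product, each at its lowest located minimum at B3LYP-D3(BJ)/def2-SVP in the gas phase. The single point with the dispersion term removed gives a reaction energy of -58.5 kcal/mol in electronic energy between the reactant and the product, each at its lowest located minimum at B3LYP/def2-SVP//B3LYP-D3(BJ)/def2-SVP in the gas phase. The change of basis set brings a reaction energy of -58.9 kcal/mol in electronic energy between the reactant and the product, each at its lowest located minimum at B3LYP-D3(BJ)/def2-TZVP//B3LYP-D3(BJ)/def2-SVP in the gas phase. The next single point returns a reaction energy of -68.2 kcal/mol in electronic energy between the reactant and the product, each at its lowest located minimum at M06-2X/6-311+G(d,p)//B3LYP-D3(BJ)/def2-SVP in the gas phase. The remaining two single points yield a reaction energy of -70.3 kcal/mol in electronic energy between the reactant and the product, each at its lowest located minimum at ωB97X-D/def2-SVP//B3LYP-D3(BJ)/def2-SVP in the gas phase and a reaction energy of -69.7 kcal/mol in electronic energy between the reactant and the product, each at its lowest located minimum at ωB97M-V/def2-TZVP//B3LYP-D3(BJ)/def2-SVP in the gas phase.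

How far does each barrier stand from that of the geometry's own level? At B3LYP-D3(BJ)/def2-SVP, in electronic energy, the D3(BJ) dispersion term lowers the barrier, counted from the reactant at its lowest located minimum, by 1.7 kcal/mol. For the basis set, going from B3LYP-D3(BJ)/def2-SVP to B3LYP-D3(BJ)/def2-TZVP//B3LYP-D3(BJ)/def2-SVP, in electronic energy in the gas phase, raises the barrier, counted from the reactant at its lowest located minimum, by 1.4 kcal/mol. For the next level, going from B3LYP-D3(BJ)/def2-SVP to M06-2X/6-311+G(d,p)//B3LYP-D3(BJ)/def2-SVP, in electronic energy in the gas phase, raises the barrier, counted from the reactant at its lowest located minimum, by 1.5 kcal/mol. Turning to the next single point, going from B3LYP-D3(BJ)/def2-SVP to ωB97X-D/def2-SVP//B3LYP-D3(BJ)/def2-SVP, in electronic energy in the gas phase, moves the barrier, counted from the reactant at its lowest located minimum, by 0.1 kcal/mol: the two values count as about the same. Finally, going from B3LYP-D3(BJ)/def2-SVP to ωB97M-V/def2-TZVP//B3LYP-D3(BJ)/def2-SVP, in electronic energy in the gas phase, moves the barrier, counted from the reactant at its lowest located minimum, by 0.0 kcal/mol: the two values count as about the same.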